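How do the two orientations in which the azide `COC(=O)CN=[N+]=[N-]` can add across the alkyne `C#CCC(F)F` compare in barrier and at the transition state?

In `COC(=O)C[N:2]=[N+:7]=[N-:4]` the ester-bearing methylene sits on N2, N7 is the central nitrogen, and N4 is the terminal nitrogen, which carries no group. In `FC(F)C[C:9]#[CH:3]` the triple bond joins C9 and C3: C9 carries a methylene that leads on to a carbon with two fluorines, and C3 carries only a hydrogen. Each reactant therefore brings one substituted and one unsubstituted reacting atom, and these can pair in two ways.

The substituted carbon at terminal nitrogen path is `COC(=O)C[N:2]=[N+:7]=[N-:4].FC(F)C[C:9]#[CH:3]>>COC(=O)C[n:2]1[n:7][n:4][c:9](CC(F)F)[cH:3]1`: N2-C3 and N4-C9 form. The substituted carbon at substituted nitrogen path is `COC(=O)C[N:2]=[N+:7]=[N-:4].FC(F)C[C:9]#[CH:3]>>COC(=O)C[n:2]1[n:7][n:4][cH:3][c:9]1CC(F)F`: N2-C9 and N4-C3 form. Two bonds form on each path, and each product holds a ring of five atoms with three nitrogens in a row. In the product `COC(=O)C[n:2]1[cH:3][c:9](CC(F)F)[n:4][n:7]1`, C3 stands between the substituted ring atoms N2 and C9. In the product `COC(=O)C[n:2]1[n:7][n:4][cH:3][c:9]1CC(F)F`, N2 and C9 are neighbours.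

The forecaster reasoned that the path with N2 and C9 as neighbours would bring the two groups side by side at the transition state. It reasoned that the other path would keep them apart and pair each substituted atom with an unsubstituted one. The forecaster assumed that N2 would be the more nucleophilic end of the azide and N4 the more electrophilic end. The forecaster thought that the two fluorines would pull electron density from the triple bond and leave the alkyne somewhat electron-poor. The alkyne's empty orbital should then matter more, with its larger lobe expected on C3. That should favour N2 bonding to C3. Both lines of argument should then point the same way. The forecaster expected that the substituted carbon at terminal nitrogen path would have the lower barrier.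

Energies are given in electronic energy at ωB97M-V/def2-TZVP//B3LYP-D3(BJ)/def2-SVP in the gas phase and a barrier is counted from the separated molecules, unless something else is named. The blind forecast that the substituted carbon at terminal nitrogen path would have the lower barrier does not hold: the barrier in electronic energy above the separated molecules at ωB97M-V/def2-TZVP//B3LYP-D3(BJ)/def2-SVP in the gas phase on the substituted carbon at terminal nitrogen path, 19.1 kcal/mol, and that on the substituted carbon at substituted nitrogen path, 19.3 kcal/mol, are about the same. Side by side, the barrier in electronic energy above the separated molecules at ωB97M-V/def2-TZVP//B3LYP-D3(BJ)/def2-SVP in the gas phase of the substituted carbon at substituted nitrogen path and that of the substituted carbon at terminal nitrogen path lie 0.2 kcal/mol apart, which counts as about the same. As the verdict on the pair, the substituted carbon at terminal nitrogen path and the substituted carbon at substituted nitrogen path lie too close to name a winner.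

What do the transition states look like? On the substituted carbon at terminal nitrogen path, the reacting atoms N2, N7, N4, C9 and C3 form a ring of five atoms at the transition state. In the optimised structure, N4-C9 at the transition state of the substituted carbon at terminal nitrogen path, 2.21 Å, is longer than N2-C3, 2.17 Å. How far have the new bonds come? Bond orders are Wiberg bond orders in the IAO basis, at B3LYP-D3(BJ)/def2-SVP. In these terms, N2-C3 has made 22% of its change in bond order at the transition state of the substituted carbon at terminal nitrogen path, and N4-C9 has made 21% of its change in bond order. Read against each other, at the transition state of the substituted carbon at terminal nitrogen path, N2-C3 and N4-C9 are about equally far along.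

The substituted carbon at substituted nitrogen path joins the other pairs of atoms. At its saddle point, N4-C3 at the transition state of the substituted carbon at substituted nitrogen path, 2.12 Å, is shorter than N2-C9, 2.25 Å. The computed bond orders give the progress there: N2-C9 has made 20% of its change in bond order at the transition state of the substituted carbon at substituted nitrogen path, and N4-C3 has made 24% of its change in bond order. The transition state is early in both paths.

For the two products, the reaction energy in electronic energy between the separate, relaxed molecules of the two sides at ωB97M-V/def2-TZVP//B3LYP-D3(BJ)/def2-SVP in the gas phase on the substituted carbon at terminal nitrogen path, -76.3 kcal/mol, and that on the substituted carbon at substituted nitrogen path, -76.3 kcal/mol, are about the same. The barriers also come from the method of the geometry optimisation, where the barrier in electronic energy above the separated molecules at B3LYP-D3(BJ)/def2-SVP in the gas phase on the substituted carbon at terminal nitrogen path, 13.1 kcal/mol, is higher than that on the substituted carbon at substituted nitrogen path, 11.7 kcal/mol.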